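Partner A is `N#C[C:3]1=[CH:2]C[CH:7]=[CH:5]1`, which bears C2, C3, C5 and C7, and partner B is `[S:9]=[CH:1]c1ncco1`, which bears C1 and S9. Start with their frontier orbitals: the calculation places the HOMO of partner A at -6.8 eV at B3LYP-D3(BJ)/def2-SVP and the LUMO of partner A at -1.7 eV at B3LYP-D3(BJ)/def2-SVP. Beside these stand the HOMO of partner B at -6.2 eV at B3LYP-D3(BJ)/def2-SVP and the LUMO of partner B at -3.0 eV at B3LYP-D3(BJ)/def2-SVP. Which filled orbital lies closer to which empty one? The gap from the HOMO of partner B to the LUMO of partner A at B3LYP-D3(BJ)/def2-SVP, 4.5 eV, is larger than the gap from the HOMO of partner A to the LUMO of partner B at B3LYP-D3(BJ)/def2-SVP, 3.8 eV.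

What do the drawn structures require of these two molecules? The step as drawn is `N#C[C:3]1=[CH:2]C[CH:7]=[CH:5]1.c1coc([CH:1]=[S:9])n1>>N#C[C:3]1=[CH:5][C@H:7]2C[C@@H:2]1[C@@H:1](c1ncco1)[S:9]2`.

The step drawn here, read from left to right, is a hetero-Diels-Alder reaction of a diene with a thiocarbonyl compound.

Partner A is a ring of five carbons, with a cyano group bonded to C3, an inner atom of the diene C2, C3, C5, C7. Partner B carries an oxazole ring on C1, the carbon of its carbon-sulfur double bond. Two bonds form, C2-C1 and C7-S9. C2-C3, C5-C7 and C1-S9 drop to single bonds, and C3-C5 rises to a double bond.

Do the two new bonds close in one motion, or does one wait for the other? The path runs in one stage, and along the path C7-S9 and C2-C1 change together.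

How long are these bonds at the saddle point? The structure there has a single imaginary frequency of 348i cm-1, and its reacting atoms form a ring of six atoms, endo. The optimised geometry has 2.27 Å for C2-C1 and 2.43 Å for C7-S9 at the transition state. For comparison, the path ends with a C2-C1 distance of 1.57 Å at the product end of the path and a C7-S9 distance of 1.89 Å.

How far has each bond come? For this question, the bond orders are of Wiberg's kind, in the IAO basis and the charges are IAO charges, at B3LYP-D3(BJ)/def2-SVP. The two new bonds stand at a C2-C1 bond order of 0.33 at the transition state and a C7-S9 bond order of 0.37. C2-C1 has made 34% of its change in bond order, and C7-S9 has made 39% of its change in bond order. C7-S9 and C2-C1 are about equally far along at the transition state.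

Where does this point lie between the two ends of the path? The transition state is early: on average the two forming bonds stand at 37% of their change in bond order at the transition state.

What does it cost to bend each partner into this shape? For the energies from here on, the level is ωB97M-V/def2-TZVP//B3LYP-D3(BJ)/def2-SVP in the gas phase, the energies are given in electronic energy and a barrier is counted from the separated molecules, unless something else is named. The electronic distortion energy of partner B at B3LYP-D3(BJ)/def2-SVP in the gas phase, 5.2 kcal/mol, is smaller than that of partner A, 12.6 kcal/mol. Against this cost stands an electronic interaction energy of -19.4 kcal/mol between the two distorted partners at the transition state at B3LYP-D3(BJ)/def2-SVP in the gas phase.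

How high is the climb from the two molecules? The calculation gives a 2.9 kcal/mol barrier above the separated molecules, in electronic energy at ωB97M-V/def2-TZVP//B3LYP-D3(BJ)/def2-SVP in the gas phase.

Where does the step end? The bicyclic product lies at the close of the path, with a reaction energy of -32.7 kcal/mol between the separate, relaxed molecules of the two sides, in electronic energy at ωB97M-V/def2-TZVP//B3LYP-D3(BJ)/def2-SVP in the gas phase.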